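The ring where the bonds change is the one to read off `C[C:2](C)=[S+:8][O-:1].c1ccc(C[C:6]#[CH:5])nc1>>C[C:2]1(C)[S:8][O:1][CH:5]=[C:6]1Cc1ccccn1`: C2, S8, O1, C5 and C6. Left side, two molecules: the sulfine `CC(C)=[S+][O-]` and the terminal alkyne `C#CCc1ccccn1`. Right side, one molecule: `CC1(C)SOC=C1Cc1ccccn1`, a five-membered ring with sulfur and oxygen bonded to each other and one carbon-carbon double bond in the ring.

As drawn, from left to right, this step is a 1,3-dipolar cycloaddition of a sulfine (a thiocarbonyl oxide) to an alkyne.

Sulfine first. C2 carries two methyl groups and is double-bonded to S8; S8 has the formal plus charge and O1 the formal minus charge. The three-atom unit C2, S8, O1 has C2 and O1 as its two ends. Now the alkyne. Its two carbons differ as drawn: C5 is the terminal carbon and bears a hydrogen, while C6 bears a methylene group, which links it to the pyridine ring at the carbon next to the ring nitrogen. Each end of the sulfine unit takes one alkyne carbon. Two bonds are new on the product side: C2-C6 forms between the dimethyl carbon and the substituted alkyne carbon, and O1-C5 forms between the oxygen and the terminal carbon. C2-S8 drops to a single bond. C6-C5 is triple on the left and double on the right. As drawn, no pair of atoms loses its bond altogether. S8 and O1 carry no formal charge in the product.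

The level is B3LYP-D3(BJ)/def2-SVP in the gas phase, for geometries and harmonic frequencies too; throughout this class two molecules become one; each reaction energy is the difference between the separate, relaxed molecules of the two sides: what the product side has, less what the reactant side has. For this step the calculation gives a reaction energy of -59.4 kcal/mol in electronic energy and of -54.5 kcal/mol with zero-point energy: its correction is +4.9 kcal/mol. Zero-point energy is what vibrations hold even at absolute zero; two molecules end as one, so free motion has turned into further vibrations, and the product side holds more zero-point energy. Whatever the class, over 22,029 computed steps in which two molecules become one, the largest with 28 non-hydrogen atoms, the corrections centre on a median of +4.5 kcal/mol, with four in five between +3.4 kcal/mol and +5.6 kcal/mol; a step of an unknown class can go by this: add 4.5 kcal/mol to its electronic reaction energy, give or take 1.1 kcal/mol. That margin comes from the classes counted, most of them cycloadditions, and holds less often outside them. Within the class, over 679 counted steps, the correction has its median at +4.3 kcal/mol; +3.8 kcal/mol to +4.8 kcal/mol holds four of five; this step's own correction lies over that range. For a further step of the class: add 4.3 kcal/mol to its electronic reaction energy to obtain the one with zero-point energy; margin 0.5 kcal/mol, that range's farthest reach from its median; both margins are on the correction between the two kinds of energy, neither on the level's own error. On this step the coarser rule gives -54.9 kcal/mol against -54.5 kcal/mol computed: 0.4 kcal/mol apart, inside the coarser rule's margin of 1.1 kcal/mol. With the class known, -59.4 kcal/mol plus 4.3 kcal/mol comes to -55.1 kcal/mol, which leaves 0.6 kcal/mol to the computed -54.5 kcal/mol, outside the class's margin of 0.5 kcal/mol; the nearer estimate is the coarser one. The def2-SVP basis is too small for the bonds of oxidised sulfur. With the geometries unchanged, a better level, ωB97M-V/def2-TZVP, gives this step an electronic reaction energy of -47.3 kcal/mol.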